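Before any calculation, I look at the drawing and at what hangs on each reacting atom: `CC[N+:7](=[CH2:3])[O-:9].c1cncc(C[C:8]#[CH:5])c1>>CC[N:7]1[CH2:3][CH:5]=[C:8](Cc2cccnc2)[O:9]1`. On the left-hand partner, C3 is a methylene end, double-bonded to N7, and N7 carries a formal positive charge, the ethyl group and the oxygen O9 with its negative charge. On the other partner, C5 is the terminal alkyne carbon with its one hydrogen, and C8 carries a methylene linker to the pyridine ring.

The step drawn here, read from left to right, is a 1,3-dipolar cycloaddition of a nitrone to an alkyne.

Two bonds form, C3-C5 and O9-C8, and the product has a five-membered ring made of N7, C3, C5, C8 and O9. C3-N7 drops to a single bond, and C5-C8 drops to a double bond. At the saddle point, these same five reacting atoms form a ring. That saddle point and the minima on both sides were optimised at B3LYP-D3(BJ)/def2-SVP, and every other level here is a single point on those structures.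

As someone deciding whether to try this reaction, I have plain questions. How high is the barrier? How far does that number differ from level to level? What does each level give for the whole change?

Unless something else is named, an energy here is an electronic energy at B3LYP-D3(BJ)/def2-SVP in the gas phase and a barrier is counted from the separated molecules. I take the shifts one level at a time. With B3LYP-D3(BJ)/def2-SVP as the reference, M06-2X/def2-TZVP//B3LYP-D3(BJ)/def2-SVP gives a barrier, counted from the separated molecules, that is 6.8 kcal/mol higher, in electronic energy in the gas phase. Next, with B3LYP-D3(BJ)/def2-SVP as the reference, ωB97X-D/def2-SVP//B3LYP-D3(BJ)/def2-SVP gives a barrier, counted from the separated molecules, that is 2.5 kcal/mol higher, in electronic energy in the gas phase.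

Now for the heights themselves. One set of structures, the saddle point and the minima on both sides as optimised at B3LYP-D3(BJ)/def2-SVP, gives a barrier in electronic energy above the separated molecules in the gas phase of 4.6 kcal/mol at B3LYP-D3(BJ)/def2-SVP, 11.4 kcal/mol at M06-2X/def2-TZVP and 7.1 kcal/mol at ωB97X-D/def2-SVP.

That leaves the product ring set against the starting pair. The step comes out with a reaction energy of -53.2 kcal/mol at B3LYP-D3(BJ)/def2-SVP in the gas phase, in electronic energy, between the separate, relaxed molecules of the two sides. Beside it stands a reaction energy of -50.7 kcal/mol at M06-2X/def2-TZVP//B3LYP-D3(BJ)/def2-SVP in the gas phase, in electronic energy, between the separate, relaxed molecules of the two sides. The remaining level returns a reaction energy of -58.6 kcal/mol at ωB97X-D/def2-SVP//B3LYP-D3(BJ)/def2-SVP in the gas phase, in electronic energy, between the separate, relaxed molecules of the two sides.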